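`Cl[C:1]1=[CH:5]C[CH:8]=[CH:7]1.FC(F)(F)[CH:9]=[O:6]>>FC(F)(F)[C@H:9]1[C@H:8]2C[C@H:5]([C:1](Cl)=[CH:7]2)[O:6]1`

`Cl[C:1]1=[CH:5]C[CH:8]=[CH:7]1.C[CH:9]=[O:6]>>C[C@@H:9]1[C@@H:8]2C[C@@H:5]([C:1](Cl)=[CH:7]2)[O:6]1`

The two reactions drawn here belong to one class: read from left to right, each is a hetero-Diels-Alder reaction of a diene with a heterodienophile.

In both reactions the diene is one and the same molecule, a chlorinated cyclopentadiene: a five-membered ring in which C1, bearing the chlorine, is double-bonded to C5 and singly bonded to C7, C7 is double-bonded to C8, and a methylene group links C8 back to C5. Its partner in each case is an aldehyde with a carbonyl group between C9 and O6. The trifluoromethyl member and the methyl member form the same two bonds: C8-C9 joins the diene end C8 to the carbonyl carbon, and C5-O6 joins the diene end C5 to the carbonyl oxygen. No pair of atoms is separated outright. C9-O6, C1-C5 and C8-C7 each drop to a single bond, and C7-C1 rises to a double bond. The one group that differs stands on C9: the partner of the trifluoromethyl member is trifluoroacetaldehyde, with a trifluoromethyl group there, and that of the methyl member is acetaldehyde, with a methyl group there. That group sits directly on a reacting atom, C9 being one end of a new bond. Each product is a bridged bicycle: a six-membered ring of C5, C1, C7, C8, C9 and O6, spanned by the methylene group between C5 and C8.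

Each structure is the one optimised at B3LYP-D3(BJ)/def2-SVP, whatever the level of its energy; two barriers that lie 1.0 kcal/mol or less apart count as too close to call; all barriers here are electronic energies in the gas phase; either member's barrier starts from the separated molecules. Each member's transition state is the exo one; the endo paths are not compared here. The barriers at B3LYP-D3(BJ)/def2-SVP are 9.5 kcal/mol for the trifluoromethyl member and 20.5 kcal/mol for the methyl member; the gap is 11.0 kcal/mol, and the lower barrier is the trifluoromethyl member's. The trifluoromethyl member's barrier stands at 14.2 kcal/mol and the methyl member's at 24.0 kcal/mol at B3LYP-D3(BJ)/def2-TZVP, a gap of 9.8 kcal/mol with the trifluoromethyl member as the lower. The change from B3LYP-D3(BJ)/def2-SVP to B3LYP-D3(BJ)/def2-TZVP moves the trifluoromethyl member's barrier by +4.7 kcal/mol and the methyl member's by +3.5 kcal/mol; the methyl member's barrier less the trifluoromethyl member's makes a gap of +11.0 kcal/mol before the change and of +9.8 kcal/mol after, a move of 1.2 kcal/mol. For the 509 pairs counted in this class, which 516 reactions make up, a gap moves by 0.3 kcal/mol in the median where a barrier moves by 3.8 kcal/mol (sizes alone), and by 0.9 kcal/mol or less in eight pairs of ten; of the 357 pairs whose gap is called at B3LYP-D3(BJ)/def2-SVP, the order is kept at B3LYP-D3(BJ)/def2-TZVP by 334, turned round by 1 and too close to call for 22; this pair is one of those counted. Should a further pair of this class come up, the estimate of the gap at B3LYP-D3(BJ)/def2-TZVP is the gap at B3LYP-D3(BJ)/def2-SVP, to within 0.9 kcal/mol in eight cases of ten; the barriers themselves move at least twice as far: 3.8 kcal/mol in the median against 0.3 kcal/mol; none of these numbers says how accurate either level is. For this pair the gap's move is 1.2 kcal/mol: beyond the 0.9 kcal/mol of eight in ten; the trifluoromethyl member has the lower barrier at B3LYP-D3(BJ)/def2-SVP and at B3LYP-D3(BJ)/def2-TZVP alike: the order holds.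

How often such an estimate holds was counted on some computed cases of the class; for further cases it may hold less often.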